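I start with what the forecaster had in hand. It could see the structures, the bonds that change, the level and the medium. It could see no number of the calculation, no distance and no energy. I put myself in that seat and read the step as drawn: `C[C:2]1=[C:4](Cc2ccccc2)[CH2:8]O[CH2:9]1>>C[c:2]1[c:4](Cc2ccccc2)[cH:8]o[cH:9]1.[H][H]`.

As drawn, from left to right, this step is a loss of dihydrogen from a five-membered ring (a 1,4-elimination across the ring).

I read the left side. The ring has five members. Its atoms are C2, C4, C8, the oxygen and C9. C2 carries the methyl group and C4 carries the benzyl group, and these two carbons share the double bond. C8 and C9 are both bonded to the oxygen, and each holds a hydrogen that leaves. H8-H9 forms. H8-C8 breaks and C9-H9 breaks. On the right the ring is a furan: C8-C4 and C2-C9 rise to double bonds, and C4-C2 drops to a single bond.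

Now the forecaster's reasoning, as I retell it. The forecaster reasoned that both carbon-hydrogen bonds would stretch in a single cyclic transition state. It thought the ring oxygen should weaken those bonds through its lone pairs. It still expected the stretching of two strong bonds at once to be demanding, and it guessed a barrier from that. The forecaster reasoned that the new furan ring should leave the overall step near thermoneutral or only mildly uphill. It concluded that the transition state should then be central. It thought the two reacting positions near mirror images, so the two breaking bonds should stretch equally. It guessed the same length for both.

That is the forecast. Now I open the calculation. I begin at the reactant end, where the ring has an H8-C8 distance of 1.11 Å at the reactant end of the path and a C9-H9 distance of 1.11 Å.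

Then I go to the saddle point. I take the C8 side. The optimised structure has an H8-C8 distance of 1.51 Å at the transition state. The forecast of 1.50 Å for H8-C8 is 0.01 Å shorter than the calculated value and counts as a hit.

Now the C9 side. Here the calculation has a C9-H9 distance of 1.50 Å. The forecast of 1.50 Å for C9-H9 is exactly the calculated value and counts as a hit.

I compare the pair. H8-C8 at the transition state, 1.51 Å, and C9-H9, 1.50 Å, are about the same.

I turn to the bond being made. I find an H8-H9 distance of 1.07 Å at the transition state and then an H8-H9 distance of 0.76 Å at the product end of the path.

I check the motion at this point. The structure has a single imaginary frequency of 1585i cm-1. What moves in that mode? Of the stretching of the three forming and breaking bonds in the imaginary mode, H8-H9 makes up 54%. Of the stretching of the three forming and breaking bonds in the imaginary mode, H8-C8 makes up 23%. Of the stretching of the three forming and breaking bonds in the imaginary mode, C9-H9 makes up 23%.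

Next I need a scale. Charges are IAO charges and bond orders are Wiberg bond orders in the IAO basis, at B3LYP-D3(BJ)/def2-SVP.

I read the two bonds being broken at the saddle point, and I find H8-C8 with a bond order of 0.46 at the transition state and C9-H9 with a bond order of 0.47. The new bond stands with H8-H9 with a bond order of 0.42. In the ring I find C8-C4 with a bond order of 1.23, C2-C9 with a bond order of 1.23 and C4-C2 with a bond order of 1.55.

Now the two leaving hydrogens. I set H8 with a charge of 0.11 e at the reactant end of the path beside H8 with a charge of -0.01 e at the transition state. I do the same for the other one and set H9 with a charge of 0.12 e at the reactant end of the path beside H9 with a charge of 0.00 e at the transition state.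

What does the path do? Along the path the bonds change in one stage. Along the path H8-C8 and C9-H9 change together.

How far has each bond come? H8-H9 has covered 42% of the way to its product bond order at the transition state. H8-C8 has covered 50% of the way to its product bond order. C9-H9 has covered 50% of the way to its product bond order. The three forming and breaking bonds have made 47% of their change in bond order on average. The blind forecast that the transition state would be central holds: this is a central transition state.

Now the energy. What follows is electronic energy at ωB97M-V/def2-TZVP on geometries from B3LYP-D3(BJ)/def2-SVP in the gas phase wherever nothing else is named, with each barrier counted from the minimum at the reactant end of the path.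

Before I read the height itself, I check the medium. Going from the gas phase to the SMD (solvation model based on density) continuum model of acetonitrile at B3LYP-D3(BJ)/def2-SVP, in electronic energy, moves the barrier, counted from the reactant at its lowest located minimum, by 0.5 kcal/mol, which counts as about the same. Going from the gas phase to the SMD (solvation model based on density) continuum model of toluene at B3LYP-D3(BJ)/def2-SVP, in electronic energy, moves the barrier, counted from the reactant at its lowest located minimum, by 0.5 kcal/mol, which counts as about the same.

Now the height, across the levels. With the saddle point and the minima on both sides kept as optimised at B3LYP-D3(BJ)/def2-SVP, the barrier in electronic energy above the minimum at the reactant end of the path in the gas phase comes to 50.2 kcal/mol at B3LYP-D3(BJ)/def2-SVP, 54.6 kcal/mol at M06-2X/6-311+G(d,p), 50.3 kcal/mol at PBE0-D3(BJ)/def2-TZVP, 54.6 kcal/mol at ωB97X-D/6-311+G(d,p) and 53.1 kcal/mol at ωB97M-V/def2-TZVP. The blind forecast of 52.0 kcal/mol for the barrier in electronic energy above the minimum at the reactant end of the path at ωB97M-V/def2-TZVP//B3LYP-D3(BJ)/def2-SVP in the gas phase lies 1.1 kcal/mol under the calculated value and counts as a hit.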